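Start with the drawing and the groups on each atom that takes part: `C[C:9](=O)[N:6](C)/[C:2](C)=[N:5]/c1cccc(C#N)c1>>C[C:9](=O)[N:5](c1cccc(C#N)c1)/[C:2](C)=[N:6]/C`. As drawn, from left to right, this step is a 1,3-shift of an acyl group between the two nitrogens of an amidine.

In the reactant, N6 carries three groups: a methyl group, the acetyl group through its carbonyl carbon C9, and C2 through a single bond. C9 bears a methyl group and a carbonyl oxygen of its own, and N6 is the nitrogen of the amide link in this molecule. C2 stands between the two nitrogens. It carries a methyl group, is single-bonded to N6 and is double-bonded to N5. N5 has two neighbours, C2 and an aromatic ring. That ring is a benzene ring of six carbons, and it holds a cyano group meta to N5. The ring and its cyano group stay on N5 from one side of the arrow to the other, and the methyl groups on N6 and C2 stay where they are drawn. Reactant and product are isomers: one molecule rearranges by itself, with no second partner in the equation.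

Four bonds change. C9-N6 breaks. C9-N5 forms. N6-C2 rises to a double bond. C2-N5 drops to a single bond. The acetyl group therefore changes nitrogens, and the double bond of the amidine changes sides at C2.

New in the product are C9-N5 and the double bond between C2 and N6: N5 now bears the acetyl group, the cyanophenyl ring and C2, and N6 bears its methyl group and C2.

Both barriers are electronic energies in the gas phase, counted from the reactant at its lowest located minimum, on geometries from B3LYP-D3(BJ)/def2-SVP. At B3LYP-D3(BJ)/def2-SVP this step's barrier is 30.3 kcal/mol, at ωB97M-V/def2-TZVP 31.8 kcal/mol: a move by +1.5 kcal/mol. The class's own record, 30 steps computed alike: a median move of +1.5 kcal/mol, eight of ten from +0.6 kcal/mol to +2.7 kcal/mol: this step lies inside that span. The barrier at B3LYP-D3(BJ)/def2-SVP with the class's median added came within 1.2 kcal/mol of the barrier at ωB97M-V/def2-TZVP in eight of ten or more of these steps: allow for as much on a next step of the class. For this step the sum is 31.8 kcal/mol and the barrier at ωB97M-V/def2-TZVP 31.8 kcal/mol: 0.0 kcal/mol apart, within the allowance.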